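A: Start from `O[C:3](=[O:5])/[CH:8]=[CH:1]/O`. C3 carries a hydroxyl group and the doubly bonded O5. C8 links C3 to C1, and C1 carries the second hydroxyl group, across a double bond drawn trans.

B: And the product?

A: `O[C:3]1=[CH:8][CH:1](O)[O:5]1`, a ring of four atoms as drawn, made of C3, C8, C1 and O5. C1-O5 forms. C1-C8 drops to a single bond, C3-C8 rises to a double bond, and C3-O5 drops to a single bond. Both hydroxyl groups stay where they are.

B: What would one expect from that alone?

A: The forecaster pictured a four-electron ring closure of an open conjugated chain. It reasoned that the small ring with its inner double bond should be costly, and that the conjugation of the chain would be given up. The forecaster concluded that the product should lie well above the reactant, so the saddle point was expected to look like the product and come late. The forecaster thought the two hydroxyl groups would polarise the chain ends somewhat, but it reasoned that the trans arrangement should offer no special help. A costly closure with a barrier somewhat above the reaction energy was therefore expected. The forecaster also pictured one continuous motion over one saddle, and no intermediate was expected.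

B: Then walk the path. What conventions apply?

A: For the energies, what follows is electronic energy at B3LYP-D3(BJ)/def2-SVP in the gas phase wherever nothing else is named, with each barrier counted from the minimum at the reactant end of the path. For the bonding, the charges are IAO charges and the bond orders are of Wiberg's kind, in the IAO basis.

B: Where does O5 stand relative to C1 in the opening part of the stretch?

A: 26% into the stretch of the path in which the bonds change, the electronic energy at B3LYP-D3(BJ)/def2-SVP in the gas phase stands at 43.2 kcal/mol above the minimum at the reactant end of the path; C1-O5 is 2.14 Å long (bond order 0.19).

B: Where is the top?

A: The transition state lies at 56% of the stretch of the path in which the bonds change. On its position, the blind forecast that the transition state would be late does not hold: judged by how far the bond changes have come, the transition state is central.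

B: How high is it?

A: The calculation gives a barrier in electronic energy above the minimum at the reactant end of the path at B3LYP-D3(BJ)/def2-SVP in the gas phase that comes to 48.0 kcal/mol. A single point on the same geometry yields a barrier in electronic energy above the minimum at the reactant end of the path at ωB97M-V/def2-TZVP//B3LYP-D3(BJ)/def2-SVP in the gas phase that comes to 45.9 kcal/mol.

B: And against the estimate?

A: The blind forecast of 42.0 kcal/mol for the barrier in electronic energy above the minimum at the reactant end of the path at B3LYP-D3(BJ)/def2-SVP in the gas phase lies 6.0 kcal/mol under the calculated value.

B: Does anything interrupt the course between the two ends?

A: As to the profile, the blind forecast that the path would run in one stage holds: the path has a single stage.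

B: Last, look at the new bond close to the product end of the stretch.

A: 97% into the stretch of the path in which the bonds change, the electronic energy at B3LYP-D3(BJ)/def2-SVP in the gas phase stands at 43.9 kcal/mol above the minimum at the reactant end of the path; C1-O5 is 1.61 Å long (bond order 0.72).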